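Exam question: how high is the barrier of the step `CC(=O)Oc1ccccc1-[c:5]1[n:2][n:3][n:9](C)[n:1]1>>CC(=O)Oc1ccccc1[C:5]#[N+:1][N-:9]C.[N:2]#[N:3]`, and what does "the barrier" stand for when one saddle point can be quoted as several numbers?

Two bonds have to break, C5-N2 and N9-N3, and no bond has to be made between atoms that were apart. Both belong to a five-membered ring of one carbon and four nitrogens, so cutting them splits the ring into two fragments. N2 and N3 leave as a pair, drawn with a triple bond between them. C5 and N1 stay joined, and that link too is drawn triple in the product, with a positive formal charge on N1 and a negative one on N9, which keeps its methyl group. The benzene ring stays on C5, and the ester group stays on the adjacent ring carbon, untouched as drawn.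

The step drawn here, read from left to right, is a loss of dinitrogen from a 2,5-disubstituted tetrazole to a nitrile imine.

Three questions are open. How high does the saddle point stand above the reactant? What happens to that number when the method changes and the structures stay? What does a surrounding continuum do to it?

For the energies that follow, the level is ωB97M-V/def2-TZVP//B3LYP-D3(BJ)/def2-SVP in the gas phase and the energies are given in electronic energy, unless something else is named; a barrier is counted from the reactant at its lowest located minimum. On this basis, the step has a barrier in electronic energy above the reactant at its lowest located minimum at ωB97M-V/def2-TZVP//B3LYP-D3(BJ)/def2-SVP in the gas phase that comes to 51.1 kcal/mol.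

Now the method alone varies. Keeping the structures of the saddle point and of the minima on both sides as B3LYP-D3(BJ)/def2-SVP gave them, the barrier in electronic energy above the reactant at its lowest located minimum in the gas phase is 43.7 kcal/mol at B3LYP-D3(BJ)/def2-SVP, 39.4 kcal/mol at B3LYP-D3(BJ)/def2-TZVP, 49.5 kcal/mol at PBE0-D3(BJ)/def2-TZVP, 50.7 kcal/mol at ωB97X-D/6-311+G(d,p) and 51.1 kcal/mol at ωB97M-V/def2-TZVP.

Each of these can also be set against the method that produced the geometries. Within one functional, going from B3LYP-D3(BJ)/def2-SVP to B3LYP-D3(BJ)/def2-TZVP//B3LYP-D3(BJ)/def2-SVP, in electronic energy in the gas phase, lowers the barrier, counted from the reactant at its lowest located minimum, by 4.2 kcal/mol. With a change of functional as well, going from B3LYP-D3(BJ)/def2-SVP to PBE0-D3(BJ)/def2-TZVP//B3LYP-D3(BJ)/def2-SVP, in electronic energy in the gas phase, raises the barrier, counted from the reactant at its lowest located minimum, by 5.8 kcal/mol. In the third comparison, going from B3LYP-D3(BJ)/def2-SVP to ωB97X-D/6-311+G(d,p)//B3LYP-D3(BJ)/def2-SVP, in electronic energy in the gas phase, raises the barrier, counted from the reactant at its lowest located minimum, by 7.1 kcal/mol.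

The continuum comes last, with two models for each of two solvents. For the one solvent, going from the gas phase to a conductor-like polarizable continuum model of acetonitrile at B3LYP-D3(BJ)/def2-SVP, in electronic energy, raises the barrier, counted from the reactant at its lowest located minimum, by 2.3 kcal/mol, and going from the gas phase to the SMD (solvation model based on density) continuum model of acetonitrile at B3LYP-D3(BJ)/def2-SVP, in electronic energy, raises the barrier, counted from the reactant at its lowest located minimum, by 3.4 kcal/mol. For the other, going from the gas phase to a conductor-like polarizable continuum model of toluene at B3LYP-D3(BJ)/def2-SVP, in electronic energy, raises the barrier, counted from the reactant at its lowest located minimum, by 1.3 kcal/mol, and going from the gas phase to the SMD (solvation model based on density) continuum model of toluene at B3LYP-D3(BJ)/def2-SVP, in electronic energy, raises the barrier, counted from the reactant at its lowest located minimum, by 2.3 kcal/mol.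

Where does the step lead? The path ends with a reaction energy in electronic energy between the minima at the two ends of the path at B3LYP-D3(BJ)/def2-SVP in the gas phase that comes to 21.6 kcal/mol. The same minima show a reaction energy in electronic energy between the minima at the two ends of the path at ωB97M-V/def2-TZVP//B3LYP-D3(BJ)/def2-SVP in the gas phase that comes to 23.7 kcal/mol.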